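At the reactant end of the path, before any bond has started to change, all that this step does lies in its drawn structures: `O=[S:9]1(=O)[CH2:4][C:8](Cl)=[C:2](OC(F)(F)F)[CH2:7]1>>O=[S:9]=O.FC(F)(F)O[C:2]([C:8](Cl)=[CH2:4])=[CH2:7]`. The step drawn here, read from left to right, is a cheletropic loss of sulfur dioxide from a 3-sulfolene to a diene. The reactant is a neutral five-membered ring of one sulfur and four carbons. Read round the ring, the atoms run S9, C4, C8, C2, C7 and back to S9. S9 carries two oxygens, each drawn with a double bond, and these stay on it throughout the step. C4 and C7 are both methylene carbons, each bonded to S9 and each bearing two hydrogens. C8 and C2 are the two ring carbons joined by the drawn double bond, and neither bears a hydrogen. Chlorine stands on C8, next to C4. A trifluoromethoxy group stands on C2, next to C7, bound through its oxygen; its carbon carries the three fluorines and has no part in any bond change. The two methylene carbons therefore differ in their neighbours: C4 is bonded to the chlorine-bearing carbon, C7 to the carbon that bears the trifluoromethoxy group.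

Two bonds break, C4-S9 and C7-S9, and both are bonds to the same sulfur. Their loss detaches S9 with its two oxygens as sulfur dioxide, one of the two products, and the ring is gone. The four carbons stay linked as a chain, C4, C8, C2, C7. Along that chain C4-C8 rises to a double bond, C2-C7 rises to a double bond, and C8-C2 drops to a single bond. The other product is thus an open-chain diene with C4 and C7 as its methylene ends, each still bearing its two hydrogens. Chlorine remains on C8 and the trifluoromethoxy group on C2, so the two substituents stand on the adjacent inner carbons of the diene. No hydrogen moves, and no pair of atoms that stands apart in the reactant ends up bonded in the products. One molecule goes in and two come out.

Counted from the minimum at the reactant end of the path, the energies are electronic, at B3LYP-D3(BJ)/def2-SVP in the gas phase; how far a bond has come is measured by the share made of its change in Wiberg bond order from end to end of the path. This step's barrier is 20.0 kcal/mol and its reaction energy +1.0 kcal/mol. The saddle point has C4-S9 at 2.22 Å (bond order 0.39) and C7-S9 at 2.42 Å (bond order 0.29). On the mean the two breaking bonds have come 54% of their way at the saddle point; the 408 steps of its class computed alike show a median of 54%, eight of ten between 50% and 58%: this step lies inside that span. Cut in two at their median reaction energy, +1.1 kcal/mol, these steps stand so: the half with the lower reaction energies has its saddle points at a median of 54%, the other half at 55%: within a point of each other: in this class the two halves do not part; this step is of the half with the lower reaction energies. Over 87 classes computed alike the classes' saddle points lie at a median of 27% in the most downhill third of the classes, by their median reaction energies (-107.9 kcal/mol to -31.5 kcal/mol), of 39% in the middle third and of 51% in the third at the uphill end (-9.5 kcal/mol to +39.7 kcal/mol); this step's class, at +1.1 kcal/mol, stands in the last third; for related steps textbooks know this direction, the more downhill the earlier the saddle point, as the Hammond postulate. On a next step of this step's class allow for 4 points to either side of the class's median: eight of ten or more of its steps lie within that. The def2-SVP basis is too small for the bonds of oxidised sulfur. On the same geometries the more reliable ωB97M-V/def2-TZVP gives this step a barrier of 34.3 kcal/mol and a reaction energy of +13.4 kcal/mol. At ωB97M-V/def2-TZVP the median reaction energy for this step's class would be about +14 kcal/mol in place of +1.1 kcal/mol.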